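`C/[CH:5]=[CH:6]/[CH2:2][CH2:9]/[CH:8]=[CH:7]/C1OCCO1`

The bond C5-C7 forms and the bond C2-C9 breaks in the conversion of the reactant `C/[CH:5]=[CH:6]/[CH2:2][CH2:9]/[CH:8]=[CH:7]/C1OCCO1` into the product `C[C@@H:5]([CH:6]=[CH2:2])[C@H:7](C1OCCO1)[CH:8]=[CH2:9]`. In the same step, C5-C6 drops to a single bond, C8-C7 drops to a single bond, C6-C2 rises to a double bond, and C9-C8 rises to a double bond. The reactant is an open chain with two carbon-carbon double bonds, one between C5 and C6 and the other between C8 and C7, both drawn trans. Two methylene groups, C2 and C9, link these double bonds. C6 and C8, the inner alkene carbons, each carry one hydrogen. The outer alkene carbons are the substituted ones: C5 carries a methyl group and a hydrogen, while C7 carries a hydrogen and a cyclic acetal. The acetal is a five-membered ring of three carbons and two oxygens, attached to the chain through the carbon that lies between the two oxygens. At the transition state, C5, C6, C2, C9, C8 and C7 form a ring of six atoms in the shape of a boat. In the product, the methyl group remains on C5 and the acetal ring remains on C7, and neither group has any bond on the list of changes. C5 and C7 are now directly joined, and each also carries a hydrogen and a vinyl group: C6 and C2 make up the one on C5, and C8 and C9 the one on C7. C2 and C9 have become the terminal methylene ends of these vinyl groups. Each of C5 and C7 now bears four different groups, and the product is drawn with a defined configuration at both. A card of this reaction's class is counted over 34 reactions that we have computed ourselves, each with a path that joins its two ends; each is, as drawn, a Cope rearrangement; all of them are computed here along the path that passes through a boat-shaped saddle point, and start from a 1,6-disubstituted 1,5-diene. At ωB97M-V/def2-TZVP//B3LYP-D3(BJ)/def2-SVP in the gas phase, all energies are electronic; a barrier counts from the minimum at the reactant end of the path. On the card the middle eight tenths of the barriers run from 45.8 kcal/mol to 49.7 kcal/mol, around a median of 47.8 kcal/mol. Tried on its own members, each left out in turn, the median of the others misses the calculated barrier by 1.5 kcal/mol on the mean; 68% of these estimates lie within two kcal/mol. For this reaction the estimate, the median of the other members, is 47.6 kcal/mol. The calculation gives a barrier of 49.5 kcal/mol. Among the card's barriers this one lies inside the span that holds eight of ten. The estimate is 1.9 kcal/mol too low; this miss is about as large as the card's mean error, 1.5 kcal/mol. At the saddle point, for C5-C7 the card's middle eight tenths run from 2.28 Å to 2.35 Å, the card's estimate is 2.31 Å, the calculated length 2.29 Å; for C2-C9 the card's middle eight tenths run from 2.31 Å to 2.44 Å, the card's estimate is 2.38 Å, the calculated length 2.32 Å. Judged by how far the bond changes have come, the transition state is central.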